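Student: If I draw these two molecules side by side, how do I follow them along the path into the ring, and where does the top of the hill lie?

Tutor: Start where nothing has changed yet. One partner is `N#C[C:5]#[N+:7][O-:2]`, a linear chain in which C5 carries a cyano group and a triple bond to N7, and N7 carries the formally negative O2. The other is `CC(=O)/[CH:4]=[CH:9]/C(F)(F)F`, an alkene whose C4 bears the acetyl group and whose C9 bears the trifluoromethyl group. The product is `CC(=O)[C@H:4]1[O:2][N:7]=[C:5](C#N)[C@@H:9]1C(F)(F)F`. Read its ring atom by atom: C4, O2, N7, C5, C9, and back to C4, a ring of five atoms.

From the drawings alone you can list the bookkeeping. C5-C9 forms and O2-C4 forms. C5-N7 drops to a double bond, and C9-C4 drops to a single bond. At the saddle point the reacting atoms form a ring of five atoms, and the acetyl carbonyl group there is s-cis to the reacting C9-C4 double bond.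

That leaves questions which the drawings cannot answer. How high is the hill? Where on the way does its top lie? Does the ring close in one go, or is there a pause between the two new bonds?

Two conventions come in now. On energies: unless something else is named, an energy here is an electronic energy at B3LYP-D3(BJ)/def2-SVP in the gas phase, and a barrier is counted from the complex of the two partners. On bonds: by bond order is meant the Wiberg bond order in the IAO basis.

Now walk along. On the way up, look at the two gaps that must close, the one between the carbon atoms and the one between oxygen and carbon, and ask what each is worth as a bond. The calculation finds that at 24% of the stretch of the path in which the bonds change the electronic energy at B3LYP-D3(BJ)/def2-SVP in the gas phase is 13.0 kcal/mol above the complex of the two partners, with C5-C9 at 2.28 Å (bond order 0.21), O2-C4 at 2.40 Å (0.15).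

Where is the top from here? In the computed path, the transition state comes at 30% of the stretch of the path in which the bonds change. In terms of the bonds, judged by how far the bond changes have come, the transition state is early. The height of that top comes out as a barrier of 13.4 kcal/mol in electronic energy above the complex of the two partners at B3LYP-D3(BJ)/def2-SVP in the gas phase. A single-point energy on the same geometry gives a barrier of 15.6 kcal/mol in electronic energy above the complex of the two partners at ωB97M-V/def2-TZVP//B3LYP-D3(BJ)/def2-SVP in the gas phase.

Next, your question about a pause. Does the energy profile show any resting place between the closing of one gap and the closing of the other? According to the calculation, along the path the bonds change in one stage. For each new bond you can also ask where on the way it reaches its midpoint. For the carbon-carbon one, C5-C9 is half changed at 43% of the stretch of the path in which the bonds change. For the oxygen-carbon one, O2-C4 is half changed at 56% of that stretch.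

Finally go to the product end and look at the same two distances again, now as ring bonds, and at where the energy stands relative to the start: at 97% of the stretch of the path in which the bonds change the electronic energy at B3LYP-D3(BJ)/def2-SVP in the gas phase is 26.5 kcal/mol below the complex of the two partners, with C5-C9 at 1.56 Å (bond order 0.94), O2-C4 at 1.61 Å (0.82).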